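How far can the median of a class stand in for one of its members? Let us take one case and walk through it, starting from nothing but the drawings.

You begin with `C[N:7](N[CH:1]=[O:4])[C:6]#N`. Look at N7. It carries a methyl group, the cyano carbon C6, and a second nitrogen, and that second nitrogen is bonded to the formyl carbon C1, which is double-bonded to O4. Now look at `C[N:7]1N[C@@H:1]1[O:4][C:6]#N`. What has happened? N7-C1 forms, so a three-membered ring of N7, the other nitrogen and C1 closes. C6-O4 forms, and N7-C6 breaks, so the cyano group has moved from nitrogen to oxygen. C1-O4 drops to a single bond. Trace the reacting atoms round, N7, C1, O4, C6, and you find the ring of four atoms at the transition state.

To which class does this belong, and over what are its numbers counted?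

The class is defined by the bonds that form, break and change their bond order (N7-C1 and C6-O4 form, N7-C6 breaks, and C1-O4 changes its bond order), by one reactant molecule and by the RGD1 data set, computed anew at B3LYP-D3(BJ)/def2-SVP; nothing else is shared by rule. The numbers of the class are counted over the 33 reactions of this class from the RGD1 data set that we have computed anew, each with a path of our own that joins its two ends.

Before you ask about energy, ask about geometry. How long are the forming bonds at the saddle points of the class? The statistics show a 10th-percentile N7-C1 length of 1.45 Å at the transition states of the class. For the other forming bond the spread runs between a 10th-percentile C6-O4 length of 1.60 Å and a 90th-percentile C6-O4 length of 1.90 Å.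

What does the card say for our own reaction? For the ring-closing bond, the class card's estimate of 1.49 Å for N7-C1 at the transition state, made without this reaction, came out 0.02 Å too long. For the bond to oxygen, the class card's estimate of 1.82 Å for C6-O4 at the transition state, made without this reaction, came out 0.21 Å too long. For the bond that breaks, the class card's estimate of 1.73 Å for N7-C6 at the transition state, made without this reaction, came out 0.16 Å too long. The optimised saddle point itself has 1.47 Å for N7-C1 and 1.61 Å for C6-O4 and 1.57 Å for N7-C6 at the transition state.

Lengths of different bonds are awkward to set against one another, and you need a further yardstick for progress; the bond orders are of Wiberg's kind, in the IAO basis, at B3LYP-D3(BJ)/def2-SVP. Which of the two new bonds has come further? By that yardstick, at the transition state, N7-C1 is further along than C6-O4. And against the breaking bond, N7-C1 is further along than N7-C6 at the transition state. Where along the path does this point lie? In the calculation, the saddle point is central.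

Now you are ready for the energies, and a convention comes with them: unless something else is named, an energy here is an electronic energy at ωB97M-V/def2-TZVP on geometries from B3LYP-D3(BJ)/def2-SVP in the gas phase, and a barrier is counted from the minimum at the reactant end of the path.

What is the anchor? The class has a median barrier of the class of 67.8 kcal/mol in electronic energy above the minimum at the reactant end of the path. Toward its bottom end stands a 10th-percentile barrier of the class of 59.5 kcal/mol. The class also has a median reaction energy of the class of 32.7 kcal/mol in electronic energy. Remember that a median is a median, and that it is not this reaction's barrier.

How did the card do for this reaction? Here the class card's estimate of 67.7 kcal/mol for the barrier in electronic energy above the minimum at the reactant end of the path at ωB97M-V/def2-TZVP//B3LYP-D3(BJ)/def2-SVP in the gas phase, made without this reaction, came out 8.2 kcal/mol too low. What is the card's record over its own members? Counted over them, you get a mean absolute error of 6.2 kcal/mol for the card's own estimate of the barrier in electronic energy (the median of the other members), each member left out in turn.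

Finally, the case's own numbers. For this cyano shift with ring closure the calculation finds a barrier of 75.9 kcal/mol in electronic energy above the minimum at the reactant end of the path at ωB97M-V/def2-TZVP//B3LYP-D3(BJ)/def2-SVP in the gas phase. From end to end of the path it yields a reaction energy of 34.3 kcal/mol in electronic energy between the minima at the two ends of the path at ωB97M-V/def2-TZVP//B3LYP-D3(BJ)/def2-SVP in the gas phase.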